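`CC[N+:5](=[CH2:1])[O-:2].c1coc([C:9]#[N:7])n1>>CC[N:5]1[CH2:1][N:7]=[C:9](c2ncco2)[O:2]1`

`C1CC1[N+:5](=[CH2:1])[O-:2].c1coc([C:9]#[N:7])n1>>c1coc([C:9]2=[N:7][CH2:1][N:5](C3CC3)[O:2]2)n1`

As drawn, from left to right, either reaction is a 1,3-dipolar cycloaddition of a nitrone to a cyano group.

A single group separates the two structures: the ethyl member carries an ethyl group on N5 of the nitrone, and the cyclopropyl member carries a cyclopropyl group on that atom. Everything else in the drawings is shared. In each nitrone, N5 bears a formal positive charge, is double-bonded to the methylene carbon C1 and is single-bonded to O2, which bears a formal negative charge. The partner in both reactions is an oxazole with a cyano group, C9 and N7, on the ring carbon between the ring oxygen and the ring nitrogen. Two bonds form, C1-N7 and O2-C9. No connection between atoms is lost: C1-N5 drops to a single bond, and N7-C9, drawn triple in the partner, is drawn double in the product. The varied group therefore sits on an atom that gains no new bond, next to C1 and O2, each of which gains one. Each product is a neutral five-membered ring running through O2, N5, C1, N7 and C9. The oxazole ring stands intact on C9, and the varied group stays on N5.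

One set of geometries, from B3LYP-D3(BJ)/def2-SVP, serves both kinds of energy, and the harmonic frequencies come from there too; the level and the medium stay the same throughout: B3LYP-D3(BJ)/def2-SVP, in the gas phase; either member's barrier starts from the separated molecules; which barrier is the lower is said only for gaps over 1.0 kcal/mol; 298.15 K and 1 atm, ideal gas, are the conditions of the free energies; from two separated molecules a barrier in free energy also counts the free motion that is lost when the two move as one at the saddle point, which the electronic energy leaves out. The ethyl member's barrier stands at 7.6 kcal/mol and the cyclopropyl member's at 9.5 kcal/mol in electronic energy: the two lie 1.9 kcal/mol apart, and the ethyl member has the lower barrier. The ethyl member comes to a barrier of 21.6 kcal/mol in free energy, the cyclopropyl member to one of 22.9 kcal/mol, a gap of 1.3 kcal/mol with the ethyl member as the lower. The barriers move by +14.0 kcal/mol for the ethyl member and by +13.4 kcal/mol for the cyclopropyl member between electronic energy and free energy; the cyclopropyl member's barrier less the ethyl member's makes a gap of +1.9 kcal/mol before the change and of +1.3 kcal/mol after, a move of 0.6 kcal/mol. For the 36 pairs counted in this class, which 31 reactions make up, a single barrier moves by a median of 14.0 kcal/mol, the gap of a pair by a median of 0.3 kcal/mol, signs left aside; eight of ten gaps stay within 0.6 kcal/mol; the order that is called in electronic energy, in 26 pairs, stands in free energy in 25, is turned round in none and is too close to call in 1; the count takes in this pair too. Where a further pair of the class comes in, the gap in electronic energy stands for the gap in free energy, give or take 0.6 kcal/mol in eight cases of ten; against a gap's 0.3 kcal/mol, a barrier's own median move is 14.0 kcal/mol: twice as much or more; these numbers are on the change of the kind of energy alone, not on how true the harmonic treatment is. With 0.6 kcal/mol, the move of this pair's gap lies within the allowance of 0.6 kcal/mol; the pair's order holds: the ethyl member has the lower barrier in electronic energy and in free energy.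

How often such an estimate holds was counted on some computed cases of the class; for further cases it may hold less often.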